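`O=[N+]([O-])c1cccc([C:1](=[O:7])[SiH3:8])c1`

On C1 of the reactant sit three partners: a ring carbon of the aryl group, O7 by a double bond, and Si8, a silicon that carries three hydrogens. The reaction as drawn is `O=[N+]([O-])c1cccc([C:1](=[O:7])[SiH3:8])c1>>O=[N+]([O-])c1cccc([C:1][O:7][SiH3:8])c1`.

The step drawn here, read from left to right, is a 1,2-shift of silicon from carbon to oxygen in an acylsilane.

What is the molecule on the left? It is `[O:7]=[C:1]([SiH3:8])c1cccc([N+](=O)[O-])c1`, a benzene ring with two substituents meta to each other: the acyl carbon C1 and the nitro group, drawn with a positive nitrogen and a negative oxygen. In this molecule O7 is a terminal oxygen, and C1 is its one neighbour.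

What stands on the right? It is `O=[N+]([O-])c1cccc([C:1][O:7][SiH3:8])c1`, a carbene. C1 is drawn with two neighbours, the ring carbon and O7, and it bears neither a hydrogen nor a formal charge. O7 has two single bonds and links C1 to Si8.

Which bonds differ between the two sides? Si8-O7 forms, a new bond between the silicon and the oxygen. Si8-C1 breaks. C1-O7 drops to a single bond.

Reaction energies are differences between the reactant and the product, each at its lowest located minimum; one set of geometries, optimised at B3LYP-D3(BJ)/def2-SVP, serves both levels; the comparison is of electronic energies in the gas phase.

From B3LYP-D3(BJ)/def2-SVP to ωB97M-V/def2-TZVP this step's reaction energy goes from 33.1 kcal/mol to 26.4 kcal/mol; that is a shift of -6.7 kcal/mol.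

In this class, with 105 steps counted, the shift has a median of -6.6 kcal/mol, eight of ten from -6.9 kcal/mol to -6.3 kcal/mol; this step, one of those counted, lies inside that span.

For a further step of this class, take 6.6 kcal/mol off the value at B3LYP-D3(BJ)/def2-SVP, and the result estimates its reaction energy at ωB97M-V/def2-TZVP; the margin is 0.3 kcal/mol (how far the span above reaches from its median); the margin is on the shift between the two levels alone, not on how accurate either level is.

This step by the rule: 33.1 kcal/mol less 6.6 kcal/mol comes to 26.5 kcal/mol, where ωB97M-V/def2-TZVP gives 26.4 kcal/mol; the difference, 0.1 kcal/mol, is inside the margin.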